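Look at the bonds that must be made and broken in this reaction: `[CH:8]#[CH:4].CC(C)O[BH:7]OC(C)C>>CC(C)O[B:7](OC(C)C)[CH:8]=[CH2:4]`. C8-B7 forms, C4-H7 forms and B7-H7 breaks. H7 leaves B7 and ends on C4, while B7 ends on C8. The C8-C4 link is drawn triple on the left and double on the right. B7 carries two isopropoxy groups on both sides of the arrow. The step drawn here, read from left to right, is a hydroboration of an alkyne by a free monomeric borane, boron and hydrogen adding to one side over four centres.

What do you want to know now? How high is the pass between these two molecules and the product? And what does anyone mean by its height: is that one number, or several numbers for one saddle point? Start with the convention used here. Barriers are counted from the separated molecules; unless something else is named they are given in electronic energy, in the gas phase, at ωB97M-V/def2-TZVP//B3LYP-D3(BJ)/def2-SVP. For this saddle point the calculation finds a barrier of 35.6 kcal/mol in electronic energy above the separated molecules at ωB97M-V/def2-TZVP//B3LYP-D3(BJ)/def2-SVP in the gas phase.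

Now walk through the kinds of energy. Zero-point energy is the vibrational energy that a molecule keeps even in its lowest vibrational state. Include it and you arrive at a barrier of 35.9 kcal/mol in electronic energy with zero-point energy above the separated molecules at ωB97M-V/def2-TZVP//B3LYP-D3(BJ)/def2-SVP in the gas phase. Seen as a shift, going from electronic energy to electronic energy with zero-point energy at B3LYP-D3(BJ)/def2-SVP in the gas phase moves the barrier, counted from the separated molecules, by 0.3 kcal/mol, which counts as about the same. Enthalpy comes next, and here you read a barrier of 34.9 kcal/mol in enthalpy above the separated molecules at ωB97M-V/def2-TZVP//B3LYP-D3(BJ)/def2-SVP in the gas phase. As a shift, going from electronic energy to enthalpy at B3LYP-D3(BJ)/def2-SVP in the gas phase moves the barrier, counted from the separated molecules, by 0.7 kcal/mol, which counts as about the same.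

And free energy? The same saddle point carries a barrier of 46.6 kcal/mol in free energy (harmonic, 1 atm) above the separated molecules at ωB97M-V/def2-TZVP//B3LYP-D3(BJ)/def2-SVP in the gas phase. As a shift, going from electronic energy to free energy (harmonic, 1 atm) at B3LYP-D3(BJ)/def2-SVP in the gas phase raises the barrier, counted from the separated molecules, by 11.0 kcal/mol. Switch the treatment of the low modes, and you have a barrier of 46.5 kcal/mol in free energy (low modes after Grimme, 1 atm) above the separated molecules at ωB97M-V/def2-TZVP//B3LYP-D3(BJ)/def2-SVP in the gas phase. Keep the harmonic modes and switch the standard state, and you have a barrier of 44.7 kcal/mol in free energy (harmonic, 1 M) above the separated molecules at ωB97M-V/def2-TZVP//B3LYP-D3(BJ)/def2-SVP in the gas phase. Make both switches and you reach a barrier of 44.6 kcal/mol in free energy (low modes after Grimme, 1 M) above the separated molecules at ωB97M-V/def2-TZVP//B3LYP-D3(BJ)/def2-SVP in the gas phase.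

What happens if you hold the structures and swap the method? Keeping the structures of the saddle point and of the minima on both sides as B3LYP-D3(BJ)/def2-SVP gave them, the barrier in electronic energy above the separated molecules in the gas phase is 32.9 kcal/mol at B3LYP-D3(BJ)/def2-SVP, 40.3 kcal/mol at B3LYP/6-31G(d), 35.5 kcal/mol at M06-2X/6-311+G(d,p), 35.6 kcal/mol at ωB97X-D/6-311+G(d,p) and 35.6 kcal/mol at ωB97M-V/def2-TZVP. Take each method in turn against the one that made the geometries. First, going from B3LYP-D3(BJ)/def2-SVP to B3LYP/6-31G(d)//B3LYP-D3(BJ)/def2-SVP, in electronic energy in the gas phase, raises the barrier, counted from the separated molecules, by 7.4 kcal/mol. Next, going from B3LYP-D3(BJ)/def2-SVP to M06-2X/6-311+G(d,p)//B3LYP-D3(BJ)/def2-SVP, in electronic energy in the gas phase, raises the barrier, counted from the separated molecules, by 2.6 kcal/mol. Finally, going from B3LYP-D3(BJ)/def2-SVP to ωB97X-D/6-311+G(d,p)//B3LYP-D3(BJ)/def2-SVP, in electronic energy in the gas phase, raises the barrier, counted from the separated molecules, by 2.7 kcal/mol.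

What about a surrounding medium? Take toluene first. Going from the gas phase to a conductor-like polarizable continuum model of toluene at B3LYP-D3(BJ)/def2-SVP, in electronic energy, moves the barrier, counted from the separated molecules, by 0.4 kcal/mol, which counts as about the same. Similarly named but separate is the other model for this medium: going from the gas phase to the SMD (solvation model based on density) continuum model of toluene at B3LYP-D3(BJ)/def2-SVP, in electronic energy, moves the barrier, counted from the separated molecules, by 0.7 kcal/mol, which counts as about the same. Now take acetonitrile. Going from the gas phase to a conductor-like polarizable continuum model of acetonitrile at B3LYP-D3(BJ)/def2-SVP, in electronic energy, moves the barrier, counted from the separated molecules, by 0.8 kcal/mol, which counts as about the same. With the second model, going from the gas phase to the SMD (solvation model based on density) continuum model of acetonitrile at B3LYP-D3(BJ)/def2-SVP, in electronic energy, lowers the barrier, counted from the separated molecules, by 1.1 kcal/mol.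

Where does the step lead? The path has a reaction energy in electronic energy between the minima at the two ends of the path at B3LYP-D3(BJ)/def2-SVP in the gas phase that comes to -47.8 kcal/mol. It also has a reaction energy in electronic energy between the minima at the two ends of the path at ωB97M-V/def2-TZVP//B3LYP-D3(BJ)/def2-SVP in the gas phase that comes to -44.3 kcal/mol.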